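What does the drawing settle, and what does it leave open? The phenyl member reads `c1ccc([N+:4](=[CH2:7])[O-:8])cc1.FC(F)(F)C[C:2]#[CH:5]>>FC(F)(F)C[C:2]1=[CH:5][O:8][N:4](c2ccccc2)[CH2:7]1`. The ethyl member has `[CH2:7]=[N+:4]([O-:8])CC` where the phenyl member has `[CH2:7]=[N+:4]([O-:8])c1ccccc1`, and the alkyne `[CH:5]#[C:2]CC(F)(F)F` is common to both. Two bonds form, C7-C2 and O8-C5, while C2-C5 drops from a triple to a double bond and C7-N4 drops to a single bond in the drawn product, a ring of five atoms. The group that varies stands on N4, the atom between C7 and O8. Neither bond that forms touches N4, and C2 and C5 carry the same groups in both members.

What might a group on N4 do from there? The forecaster reasoned that a phenyl group on nitrogen would conjugate with the nitrone and lower the energy of the dipole. The forecaster argued that this conjugation would stabilise the reactant more than the transition state, since the nitrone would pyramidalise there and lose part of it. The forecaster expected the ring to pull electron density from the nitrone carbon and oxygen, and that would leave a weaker nucleophilic partner for the alkyne. Both effects should raise the barrier of the phenyl member. The forecaster concluded that the ethyl member would have the lower barrier by a definite gap.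

Unless the sentence names something else, read every energy as electronic energy at ωB97M-V/def2-TZVP on geometries from B3LYP-D3(BJ)/def2-SVP in the gas phase and every barrier as measured from the separated molecules. The blind forecast that the ethyl member would have the lower barrier does not hold: the barrier in electronic energy above the separated molecules at ωB97M-V/def2-TZVP//B3LYP-D3(BJ)/def2-SVP in the gas phase for the phenyl member, 10.2 kcal/mol, is lower than that for the ethyl member, 12.9 kcal/mol. As to the size of the gap, the blind forecast of 2.5 kcal/mol for the gap by which the ethyl member would lie below the other, both barriers taken in electronic energy above the separated molecules at ωB97M-V/def2-TZVP//B3LYP-D3(BJ)/def2-SVP in the gas phase, came out 5.2 kcal/mol too large. In the calculation, the barrier in electronic energy above the separated molecules at ωB97M-V/def2-TZVP//B3LYP-D3(BJ)/def2-SVP in the gas phase of the phenyl member lies 2.7 kcal/mol below that of the ethyl member.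

A barrier alone says nothing about how the bonds behave, so what has to be known next is the state of each transition structure. Charges are IAO charges and bond orders are Wiberg bond orders in the IAO basis, at B3LYP-D3(BJ)/def2-SVP. Does the group on N4 tip the balance between the two new bonds? At the transition state of the phenyl member, C7-C2 and O8-C5 are about equally far along, and at the transition state of the ethyl member, C7-C2 and O8-C5 are about equally far along. Where on the path do the two saddle points stand? The transition state is early in both members. And the reacting atoms themselves? The two members are about the same in the mean share of their change in bond order that the two forming bonds have made, the charge on C7, the charge on O8, the charge on C2, the charge on C5 and the synchronicity, all at the transition state.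

Where does the step end? The reaction energy in electronic energy between the separate, relaxed molecules of the two sides at ωB97M-V/def2-TZVP//B3LYP-D3(BJ)/def2-SVP in the gas phase for the ethyl member, -51.2 kcal/mol, is higher than that for the phenyl member, -54.2 kcal/mol. Does the gap between the barriers hang on the level of theory? The barrier in electronic energy above the separated molecules at B3LYP-D3(BJ)/def2-SVP in the gas phase for the ethyl member, 6.7 kcal/mol, is higher than that for the phenyl member, 4.4 kcal/mol.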